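At the reactant end of the path two molecules lie side by side with every bond still as drawn. One is `[H]/[O+:9]=[C-:6]\C/C(C)=N\N`, in which C6 carries a formal negative charge and is drawn with a double bond to O9, an oxygen that bears a hydrogen and a formal positive charge; on its other side C6 is joined to a methylene group that leads on to the hydrazone part of the chain. The other molecule is methane, `[CH4:5]`, of which only C5 and one of its hydrogens, H5, take part. The product is the alcohol `C/C(C[CH:6]([OH:9])[CH3:5])=N/N`, where C6 holds four single bonds: to the methylene group, to O9, to the former H5 and to C5.

Reading the two ends against each other gives the list of changes. C6-H5 forms. C6-C5 forms. C5-H5 breaks. C6-O9 drops to a single bond. The carbon C6 thus enters the carbon-hydrogen bond of methane, and the three reacting atoms C6, C5 and H5 make up a ring of three atoms at the transition state.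

Three questions are open. How high is the barrier? Where on the path does the transition state lie? Does the path contain any pause between its ends?

Two conventions come ahead of the numbers: the level is B3LYP-D3(BJ)/def2-SVP in the gas phase and the energies are given in electronic energy, unless something else is named; a barrier is counted from the complex of the two partners. Also, the bond orders are of Wiberg's kind, in the IAO basis.

The place to look in the middle of the path is the triangle itself, that is, the two distances from C6 to the atoms of methane and the bond inside methane; the calculation gives that at 50% of the stretch of the path in which the bonds change the electronic energy at B3LYP-D3(BJ)/def2-SVP in the gas phase is 20.1 kcal/mol above the complex of the two partners, with C6-H5 at 1.41 Å (bond order 0.30), C6-C5 at 2.34 Å (0.28), C5-H5 at 1.16 Å (0.64).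

The next thing to ask is where the energy has its maximum. According to the calculation, the transition state comes at 62% of the stretch of the path in which the bonds change, and judged by how far the bond changes have come, the transition state is late. For the climb to that maximum the calculation gives a 24.5 kcal/mol barrier in electronic energy above the complex of the two partners at B3LYP-D3(BJ)/def2-SVP in the gas phase. A single-point treatment on the same geometries gives a 30.8 kcal/mol barrier in electronic energy above the complex of the two partners at ωB97M-V/def2-TZVP//B3LYP-D3(BJ)/def2-SVP in the gas phase.

How each of the three bonds of the triangle is placed along the path is given bond by bond. In the calculation, C6-H5 reaches half of its change at 57% of the stretch of the path in which the bonds change, and C5-H5 reaches half of its change at 57% of that stretch. For the carbon-carbon bond, C6-C5 reaches half of its change at 61% of that stretch.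

On the question of a pause, the path runs in one stage.

What remains is the product side, where the points of interest are the distance of H5 from its former carbon and the length that still separates C6 from C5; the calculation shows that at 95% of the stretch of the path in which the bonds change the electronic energy at B3LYP-D3(BJ)/def2-SVP in the gas phase is -10.2 kcal/mol above the complex of the two partners, with C6-H5 at 1.09 Å (bond order 0.93), C6-C5 at 2.12 Å (0.83), C5-H5 at 2.19 Å (0.00).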